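Given `C=[CH:9]/[N:8]=[C:6](/C)[NH:7]O>>C[C:6]#[N:8].C=[CH:9][NH:7]O`, which bonds have to be made and broken, with N7-C9, C9-N8, N7-C6 and C6-N8 as the labels to watch, what is the barrier of this step in two kinds of calculation, and what does that say for a next step of its kind?

A carbon-nitrogen bond forms, two carbon-nitrogen bonds break and a carbon-nitrogen double bond becomes a triple bond: this pattern the step shares with the other members of its class, steps that start from one molecule, all from a public data set, all recomputed alike. Membership goes by the changing bonds and by which of them share an atom, not by what else the molecule bears; the largest member has 9 non-hydrogen atoms.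

Take the reactant atom by atom. It is an open chain with no ring. C6 carries a methyl group and has two nitrogen neighbours: N7 through a single bond and N8 through a double bond. N7 bears one hydrogen and a hydroxyl group. N8 has C9 as its other neighbour, and C9 bears one hydrogen and a double bond to a terminal methylene carbon: a vinyl group on N8.

Now the changes. N7-C9 forms, C9-N8 breaks and N7-C6 breaks, and C6-N8 rises to a triple bond. At the saddle point C6, N7, C9 and N8 form a ring of four atoms. One molecule gives two: C6 and N8 are now the triple bond of acetonitrile, with N8 bearing nothing further, and N7 now bears the vinyl group in a hydroxylamine.

The geometries come from B3LYP-D3(BJ)/def2-SVP; the barriers, electronic energies in the gas phase, count from the minimum at the reactant end of the path. This step's barrier reads 79.0 kcal/mol at B3LYP-D3(BJ)/def2-SVP and 76.5 kcal/mol at ωB97M-V/def2-TZVP, a move by -2.5 kcal/mol. For that change the class's median is -2.5 kcal/mol over 36 steps computed alike; eight of ten lie between -4.3 kcal/mol and +1.8 kcal/mol; this step lies inside that span. A median move of -2.5 kcal/mol is less than the scatter around it: the allowance counts for more than the median; for a next step of this class computed alike, add the class's median to its barrier at B3LYP-D3(BJ)/def2-SVP and allow 4.3 kcal/mol either way for the barrier at ωB97M-V/def2-TZVP: the sum lay that near in eight of ten or more of the steps counted. If nothing is added, this step's barrier at B3LYP-D3(BJ)/def2-SVP is 2.5 kcal/mol off the one at ωB97M-V/def2-TZVP; once the median is added the distance is 0.0 kcal/mol (the sum: 76.5 kcal/mol): within the allowance. The 36 steps counted include this step.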